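Look at what sits on the reacting carbons in `CS/[CH:8]=[CH:1]/[C:3](C)=[CH2:9].N#C[C:2]#[CH:6]>>CS[C@@H:8]1[CH:1]=[C:3](C)[CH2:9][CH:6]=[C:2]1C#N`: a methylthio group on C8, a methyl group on C3 right next to the C9 end, and a cyano group on C2. As drawn, from left to right, this step is a Diels-Alder reaction with an alkyne as the dienophile. The diene `[CH2:9]=[C:3](C)/[CH:1]=[CH:8]/SC` is a chain of four carbons, C8, C1, C3 and C9, with double bonds at C8-C1 and C3-C9. C8 and C1 carry one hydrogen each, and C9 is a bare methylene end. The alkyne `[CH:6]#[C:2]C#N` has one hydrogen on C6. The product `CS[C@@H:8]1[CH:1]=[C:3](C)[CH2:9][CH:6]=[C:2]1C#N` is a single ring of six carbons, in the order C8, C1, C3, C9, C6, C2. Two bonds form, C9-C6 and C8-C2, and no bond between two atoms is lost outright. C8-C1 and C3-C9 each drop to a single bond, while C3-C1 rises to a double bond. C6-C2, a triple bond in the alkyne, is a double bond in the product. C8 is now a stereocentre, bearing sulfur, hydrogen, C1 and C2. C9 is a ring methylene between C3 and C6. The methylthio and cyano groups stand on neighbouring ring carbons.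
Both levels are run on one set of geometries, from B3LYP-D3(BJ)/def2-SVP; each reaction energy is taken between the separate, relaxed molecules of the two sides; the comparison is of electronic energies in the gas phase. From B3LYP/def2-SVP to B3LYP-D3(BJ)/def2-SVP this step's reaction energy goes from -59.5 kcal/mol to -69.1 kcal/mol, a shift of -9.6 kcal/mol. Over 121 counted steps of this class, the shift has a median of -8.6 kcal/mol, eight of ten from -10.8 kcal/mol to -6.9 kcal/mol; this step is among those counted and lies inside that span. As to a further step of the class, the class's rule gives that step's reaction energy at B3LYP-D3(BJ)/def2-SVP as the one at B3LYP/def2-SVP less 8.6 kcal/mol; 2.2 kcal/mol is the margin, that span's farthest reach from its median; the margin is on the shift between the two levels alone, not on how accurate either level is. On this step: -59.5 kcal/mol less 8.6 kcal/mol gives -68.1 kcal/mol, where B3LYP-D3(BJ)/def2-SVP gives -69.1 kcal/mol, a gap of 1.0 kcal/mol, inside the margin.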